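`[cH:4]1[cH:8][n:3][n:10][cH:2][n:11]1.CC(=O)O[CH:1]=[CH2:9]>>CC(=O)O[C@@H:1]1[C@@H:2]2[N:10]=[N:3][C@@H:8]([CH:4]=[N:11]2)[CH2:9]1`

`[cH:4]1[cH:8][n:3][n:10][cH:2][n:11]1.[CH2:9]=[CH2:1]>>[CH:4]1=[N:11][C@@H:2]2[N:10]=[N:3][C@H:8]1[CH2:9][CH2:1]2`

The two reactions drawn here belong to one class: read from left to right, each is a Diels-Alder reaction of an azine with an alkene or allene.

The acetoxy member and the hydrogen member share one diene, a triazine: a six-membered ring that runs C2, N11, C4, C8, N3, N10 and back to C2. N3 and N10 are neighbours, and C2 lies between N10 and N11. C2 and C8 stand across the ring from each other, and in both reactions they bond to the two alkene carbons, C1 and C9. Two bonds form, C8-C9 and C2-C1, and no bond is drawn as breaking. C9-C1 drops to a single bond. In the ring, N3-N10 and C4-N11 each rise to a double bond, and C8-N3, N10-C2, C2-N11 and C4-C8 each drop to a single bond. The alkene is vinyl acetate in the acetoxy member and ethene in the hydrogen member. The one changed group sits on C1, an atom that gains a bond: an acetoxy group, attached through its singly bonded oxygen, or a hydrogen atom. Each product is bicyclic, with bridgeheads C2 and C8 linked by three two-atom bridges: N10 and N3, N11 and C4, C1 and C9. The acetoxy member's product keeps its group on C1, next to bridgehead C2.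

For either member a barrier is the height above the separated molecules; the energies at both levels rest on the geometries optimised at B3LYP-D3(BJ)/def2-SVP; every barrier below is an electronic energy in the gas phase; two barriers that lie 1.0 kcal/mol or less apart count as too close to call.

The acetoxy member's barrier stands at 17.1 kcal/mol and the hydrogen member's at 14.9 kcal/mol at B3LYP-D3(BJ)/def2-SVP: the hydrogen member has the lower one, by 2.2 kcal/mol.

The barriers at ωB97M-V/def2-TZVP are 21.0 kcal/mol for the acetoxy member and 18.3 kcal/mol for the hydrogen member, a gap of 2.7 kcal/mol with the hydrogen member as the lower.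

The acetoxy member's barrier moves by +3.9 kcal/mol from B3LYP-D3(BJ)/def2-SVP to ωB97M-V/def2-TZVP, the hydrogen member's by +3.4 kcal/mol; with its sign, as the hydrogen member's barrier less the acetoxy member's, the gap reads -2.2 kcal/mol and then -2.7 kcal/mol: a move of 0.5 kcal/mol.

For the 406 pairs counted in this class, which 314 reactions make up, a single barrier moves by a median of 4.0 kcal/mol, the gap of a pair by a median of 0.6 kcal/mol, signs left aside; eight of ten gaps keep within 1.5 kcal/mol; among the 254 pairs with a called gap at B3LYP-D3(BJ)/def2-SVP the order is the same at ωB97M-V/def2-TZVP for 202, the other way round for 7 and too close to call for 45; this pair is one of those counted.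

Turning to a further pair of the class, the gap at B3LYP-D3(BJ)/def2-SVP stands for the gap at ωB97M-V/def2-TZVP, give or take 1.5 kcal/mol in eight cases of ten; a single barrier is another matter: its median move, 4.0 kcal/mol, is at least twice the gap's, 0.6 kcal/mol; the 1.5 kcal/mol comes from the spread of the gaps' moves and holds nothing of the error of either level.

This pair's own move of the gap, 0.5 kcal/mol, lies within the 1.5 kcal/mol of eight in ten; the hydrogen member has the lower barrier at B3LYP-D3(BJ)/def2-SVP and at ωB97M-V/def2-TZVP alike: the order holds.

How often such an estimate holds was counted on some computed cases of the class; for further cases it may hold less often.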